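`O=[c:5]1[o:2][n:6][c:3](-[c:8]2ccc(-c3c(F)c(F)c(F)c(F)c3F)nc2)[o:4]1`

A pyridine ring stands on C3 of a five-membered ring and a carbonyl oxygen on C5 in the step drawn as `O=[c:5]1[o:2][n:6][c:3](-[c:8]2ccc(-c3c(F)c(F)c(F)c(F)c3F)nc2)[o:4]1>>O=[C:5]=[O:2].Fc1c(F)c(F)c(-c2cc[c:8]([N:6]=[C:3]=[O:4])cn2)c(F)c1F`. The step drawn here, read from left to right, is a loss of carbon dioxide from a dioxazolone to an isocyanate (the Lossen type). The five ring atoms of the reactant `O=[c:5]1[o:2][n:6][c:3](-[c:8]2ccc(-c3c(F)c(F)c(F)c(F)c3F)nc2)[o:4]1` run C5, O2, N6, C3, O4 and back to C5, with no hydrogen on any of them. C5 is a carbonyl carbon bonded to two ring oxygens, O2 and O4. O2 is the ring oxygen attached to nitrogen, through a single bond to N6, and N6 has a double bond to C3. C3 carries O4 and C8, and C8 is a carbon of the pyridine ring. One ring carbon separates C8 from the pyridine nitrogen. Para to C8 stands the pyridine carbon that bears a pentafluorophenyl group, and that carbon is bonded to the pyridine nitrogen. The pentafluorophenyl group and its link to the pyridine ring stay as drawn on both sides of the arrow. Between the reactant and the products, three bonds break: C8-C3, N6-O2 and C5-O4. One bond forms: C8-N6. C3-O4 rises to a double bond, and O2-C5 rises to a double bond. The products are carbon dioxide `O=[C:5]=[O:2]`, built from C5, O2 and the carbonyl oxygen, and the isocyanate `[O:4]=[C:3]=[N:6][c:8]1ccc(-c2c(F)c(F)c(F)c(F)c2F)nc1`, in which N6 bears the pyridine ring and C3 bears two double bonds, to N6 and to O4. Geometries from B3LYP-D3(BJ)/def2-SVP; on them electronic energies in the gas phase, barriers from the reactant at its lowest located minimum. From M06-2X/def2-TZVP to ωB97M-V/def2-TZVP this step's barrier goes from 49.7 kcal/mol to 45.0 kcal/mol: by -4.7 kcal/mol. In its class, 132 steps computed alike, the same change comes to -4.2 kcal/mol in the median and to between -4.8 kcal/mol and -3.6 kcal/mol in eight of ten: this step lies inside that span. For a next step of this class computed alike: add the class's median to the barrier at M06-2X/def2-TZVP and allow for 0.6 kcal/mol: so near the sum came to the barrier at ωB97M-V/def2-TZVP in eight of ten or more of these steps. Tried on this step: 45.5 kcal/mol expected, 45.0 kcal/mol found at ωB97M-V/def2-TZVP: off by 0.5 kcal/mol, inside the allowance.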